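`[Pd+:1]([c:6]1cccc2c(c(CN3[C@H](CCCC3)C)c(C)nc21)O)(<-[OH:2][B-:4](O)(O)[c:5]1ccc(F)cc1)<-[P:3](C)(C(C)(C)C)C(C)(C)C`

I start with Pd1-C5 and C5-B4. Here is the step: `[Pd+:1]([c:6]1cccc2c(c(CN3[C@H](CCCC3)C)c(C)nc21)O)(<-[OH:2][B-:4](O)(O)[c:5]1ccc(F)cc1)<-[P:3](C)(C(C)(C)C)C(C)(C)C>>[Pd:1](<-[OH:2][B:4](O)O)(<-[P:3](C(C)(C)C)(C)C(C)(C)C)([c:6]1c2c(ccc1)c(c(CN1[C@@H](C)CCCC1)c(C)n2)O)[c:5]1ccc(cc1)F` The bond Pd1-C5 is completed, and C5-B4 is lost. As drawn, the step is a transmetalation from boron to palladium. I work from a single calculated path and read its three points. The neural network potential OrbMol v2 produced energies and structures. First I read the drawing. Pd1 holds C6, a ring carbon of a quinoline. That quinoline also carries a hydroxy group, a methyl group and a methylene link to the nitrogen of a methylpiperidine ring. The methyl-bearing carbon of that piperidine is a stereocentre. Neither the quinoline nitrogen nor the piperidine nitrogen is bonded to the metal. Pd1 also holds O2, and O2 links it to B4. B4 carries hydroxy groups besides O2. The phosphine is di-tert-butylmethylphosphine, bound through P3. The group that moves is the fluorophenyl ring, with its fluorine across the ring from C5. At the start C5 is bound to B4 and already reaches the fourth site on Pd1. Some things stay open in the drawing. Where does the moving ring sit relative to the phosphine? How far has the transfer gone at the saddle point? What happens to the boron centre? What does the step cost? I take the shape first. At the saddle point C5 stands opposite P3, and O2 opposite C6. At the transition state Pd1-C5 measures 2.12 Å; it is 2.32 Å before the step and 2.03 Å after the step. Before the step C5-B4 is 1.65 Å, at the transition state 2.02 Å. Pd1-C6 is 1.98 Å at all three points. At the transition state Pd1-P3 stands at 2.34 Å; it is 2.28 Å before the step and 2.43 Å after the step. The angle P3-Pd1-C5 goes from 174° at the saddle to 176° after the step. At the saddle point the total of the angles between the oxygens at B4 comes to 343°; it is 328° before the step and 360° after the step. The potential was trained to match ωB97M-V/def2-TZVPD. Now I turn to the energies. Numbers mean gas-phase electronic energy, measured from the first minimum, except where stated. I read a barrier of 10.9 kcal/mol in electronic energy. The path started from one initial conformer. With thermal terms added, I get a free energy barrier of 10.4 kcal/mol at 298 K (low modes treated after Grimme). The step ends 7.3 kcal/mol below its start in electronic energy. The free energy of the step at 298 K comes to -8.1 kcal/mol. I also note a barrier of 18.2 kcal/mol in electronic energy for the way back. No further arrangement of the groups round palladium was computed.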